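How high is the barrier to turning the amide in this compound? Here is the drawing.

`c1[c:3]2c(c(c(OC)c1)C(F)(F)F)ccc(OCc1ccccc1)[c:6]2[C:7](=[O:4])[N:5]([CH2:1][C:8](=[O:2])O)[CH3:9]`

A naphthalene carries the amide carbonyl C7 at its ring carbon C6, and the ring carbon on the other side of C6 from C3 holds a benzyloxy group. The far ring bears a methoxy group and a trifluoromethyl group. N5 holds a methyl group, C9, and a methylene, C1, which leads through C1-C8 to a carboxylic acid. The moving part is C7-N5. What happens here is a turn about the bond from carbon to nitrogen of a tertiary amide. At the start C1 stands on the side of O4, and at the end C9 does. A neural network potential named OrbMol v2 provided both geometries and energies.

Given a note on the starting form, the drawing and the kind of step, and no number, the forecaster first took C7-N5 for a tertiary amide bond with real double-bond character, one that could turn only once the overlap between the nitrogen lone pair and the carbonyl was broken. The naphthalene on C7, held between the benzyloxy group on one side and the hydrogen near C3 on the other, was judged to sit nearly perpendicular to the amide plane, giving little to the carbonyl and leaving the amide resonance largely intact, while its flat face kept the strain on the nitrogen substituents modest. The forecaster took the barrier to be typical of gas-phase tertiary amides, perhaps slightly raised, with the acetic acid arm on N5 taking a little off through mild electron withdrawal. The start counted for more: with C1 on the O4 side, the acid hydroxyl could reach back and hydrogen-bond to O4, a strong stabilisation in the gas phase. At the end, C1 lay on the aryl side, that contact was lost, and only a weaker one to the benzyloxy oxygen or the ring face could replace it, which put the end above the start. At the transition state, the forecaster reasoned, the pyramidalised nitrogen could accept part of that hydrogen bond and win back some of the loss, and the axis was to stretch as the nitrogen lost conjugation.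

Now the calculation. The measure is gas-phase electronic energy, from the first minimum. The computed profile has a barrier of 20.2 kcal/mol. The path started from one initial conformer. The end lies 1.7 kcal/mol below the start. The same profile gives a barrier of 21.9 kcal/mol for the way back. Only one of the two ways over the top was computed.

The amide atoms tell the story of the crossing. C7-N5 goes from 1.36 Å at the start to 1.44 Å at the transition state and to 1.37 Å at the end. The angle sum at N5 goes from 359° at the start to about 340° in the transition structure and to 359° at the end. C7-O4 is 1.22 Å at the start, 1.20 Å in the transition structure and 1.22 Å at the end. The dihedral angle O4-C7-N5-C9 reads 87° at the saddle point, against about 170° at the start and about -5° at the end. At the transition state the torsion angle O4-C7-N5-C1 comes to -45°; it is about 5° at the start and about -170° at the end.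

Turn now to the rest of the molecule. The tilt about C6-C7, counted from flat, goes from about 70° at the start to about 60° in the transition structure and to about 75° at the end. C1-C8 turns as well on the way, and the torsion N5-C1-C8-O2 goes from about -165° through -131° in the transition structure to about -5°. OrbMol v2 was trained to match ωB97M-V in def2-TZVPD.

Now the forecast can be scored. On the barrier the forecaster gave 17.0 kcal/mol, which is 3.2 kcal/mol too low. On end minus start the forecaster gave 3.0 kcal/mol, which is 4.7 kcal/mol too high. The forecast of 1.44 Å for the axis at the transition state met the computed value.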